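The reactant `Fc1c(F)c(F)c([C:6]#[N+:8][CH-:1][C:2]2=[C:9]([CH3:10])CCC2)c(F)c1F` has a benzene ring with five fluorine atoms on C6, and C6 is triply bonded to N8, which carries the positive charge. N8 is bonded to C1, which carries the negative charge and one hydrogen. C1 is bonded to C2, and C2 is doubly bonded to C9. C9 bears the methyl group C10, and H10 is one of its hydrogens. The ring that holds this double bond has five members.

The whole step as drawn is `Fc1c(F)c(F)c([C:6]#[N+:8][CH-:1][C:2]2=[C:9]([CH3:10])CCC2)c(F)c1F>>Fc1c(F)c(F)c(/[CH:6]=[N:8]/[CH:1]=[C:2]2/CCC[C:9]2=[CH2:10])c(F)c1F`. As drawn, from left to right, this step is a [1,6] shift of hydrogen from a methyl group, cis to the dipole on the far carbon of the vinyl group, to the nitrile carbon of a C-vinyl nitrile ylide, giving a 2-azatriene. The H10-C10 bond breaks and the H10-C6 bond forms. In the same step C10-C9 rises to a double bond, C9-C2 drops to a single bond, C2-C1 rises to a double bond and C6-N8 drops from a triple to a double bond.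

How high is the saddle point of this shift? Unless the sentence names something else, read every energy as electronic energy at ωB97M-V/def2-TZVP on geometries from B3LYP-D3(BJ)/def2-SVP in the gas phase and every barrier as measured from the reactant at its lowest located minimum. The calculation gives the shift a 17.9 kcal/mol barrier in electronic energy above the reactant at its lowest located minimum at ωB97M-V/def2-TZVP//B3LYP-D3(BJ)/def2-SVP in the gas phase.

What becomes of that number when the kind of energy changes? With zero-point energy included, the shift has a 15.6 kcal/mol barrier in electronic energy with zero-point energy above the reactant at its lowest located minimum at ωB97M-V/def2-TZVP//B3LYP-D3(BJ)/def2-SVP in the gas phase. Enthalpy brings a 14.7 kcal/mol barrier in enthalpy above the reactant at its lowest located minimum at ωB97M-V/def2-TZVP//B3LYP-D3(BJ)/def2-SVP in the gas phase. Free energy brings a 17.0 kcal/mol barrier in free energy (harmonic, 1 atm) above the reactant at its lowest located minimum at ωB97M-V/def2-TZVP//B3LYP-D3(BJ)/def2-SVP in the gas phase. The barrier, counted from the reactant at its lowest located minimum, moves by 0.9 kcal/mol when free energy (harmonic, 1 atm) takes the place of electronic energy at B3LYP-D3(BJ)/def2-SVP in the gas phase: the two values count as about the same.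

The treatment of low modes after Grimme gives each vibration an entropy between that of a harmonic oscillator and that of a free rotor, the closer to the rotor the softer the vibration, while zero-point energy and enthalpy stay harmonic. Under that treatment the shift has a 16.7 kcal/mol barrier in free energy (low modes after Grimme, 1 atm) above the reactant at its lowest located minimum at ωB97M-V/def2-TZVP//B3LYP-D3(BJ)/def2-SVP in the gas phase. The other standard state brings a 17.0 kcal/mol barrier in free energy (harmonic, 1 M) above the reactant at its lowest located minimum at ωB97M-V/def2-TZVP//B3LYP-D3(BJ)/def2-SVP in the gas phase and a 16.7 kcal/mol barrier in free energy (low modes after Grimme, 1 M) above the reactant at its lowest located minimum at ωB97M-V/def2-TZVP//B3LYP-D3(BJ)/def2-SVP in the gas phase.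

What do other levels make of the same geometries? The barrier in electronic energy above the reactant at its lowest located minimum in the gas phase, always with the saddle point and the minima on both sides as optimised at B3LYP-D3(BJ)/def2-SVP, comes to 15.2 kcal/mol at B3LYP-D3(BJ)/def2-SVP, 18.2 kcal/mol at M06-2X/6-311+G(d,p), 17.7 kcal/mol at M06-2X/6-31G(d) and 17.9 kcal/mol at ωB97M-V/def2-TZVP. Set against the level of the geometries, from B3LYP-D3(BJ)/def2-SVP to M06-2X/6-311+G(d,p)//B3LYP-D3(BJ)/def2-SVP the barrier, counted from the reactant at its lowest located minimum, rises by 3.0 kcal/mol; both barriers are in electronic energy in the gas phase. A second comparison stands beside it: from B3LYP-D3(BJ)/def2-SVP to M06-2X/6-31G(d)//B3LYP-D3(BJ)/def2-SVP the barrier, counted from the reactant at its lowest located minimum, rises by 2.5 kcal/mol; both barriers are in electronic energy in the gas phase.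

Where does the step lead? The step has a -21.9 kcal/mol reaction energy in electronic energy between the minima at the two ends of the path at ωB97M-V/def2-TZVP//B3LYP-D3(BJ)/def2-SVP in the gas phase. It also has a -16.4 kcal/mol reaction energy in electronic energy between the minima at the two ends of the path at B3LYP-D3(BJ)/def2-SVP in the gas phase.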